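`c12ccccc2cc2c(c(=O)c3c([nH]2)c2C[C@@H](C(C)=C)Oc2[c:5]c3OC[CH:6]=[CH2:8])c1`

The bonds to name are C6-C5 and C8-C6, in `c12ccccc2cc2c(c(=O)c3c([nH]2)c2C[C@@H](C(C)=C)Oc2[c:5]c3OC[CH:6]=[CH2:8])c1>>O1C[C@@H:6]([CH2:8])[c:5]2c3c(C[C@@H](C(C)=C)O3)c3[nH]c4cc5ccccc5cc4c(c3c21)=O`. C6-C5 is the new bond. C8-C6 drops to a single bond, and no bond breaks as drawn. The step is an attack of an aryl radical on an allyl group that makes a five-membered ring.

What sits around the reacting atoms? C5 is the ring carbon that bears the radical, and the ring carbons on each side of it both carry an oxygen. One of these oxygens belongs to the allyl ether and is joined through a methylene group to C6. C6 carries one hydrogen, and C8 is the terminal methylene carbon of the allyl group. The other oxygen sits in a ring that bears an isopropenyl group. In the product, C6 is a stereocentre and C8 is a methylene carbon outside the new ring, now bearing the radical.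

How close do C5 and C6 come at the saddle point? What has happened to C8-C6 there? The transition state has C6-C5 of length 2.37 Å at the saddle, and C8-C6 at 1.34 Å in the transition state. The other two pictures show C8-C6 measuring 1.32 Å at the path's start, C8-C6 at 1.49 Å at the product end and C6-C5 at 1.51 Å at the path's product end.

How high is the climb, and where does the step finish? Both energies and geometries rest on a neural network potential, OrbMol v2. For the energies below, numbers mean gas-phase electronic energy, measured from the starting minimum. For this ring closure the computation returns a barrier of 2.5 kcal/mol. The closure comes with a reaction energy that comes to -36.9 kcal/mol between the minima at either end. The path was traced from one initial conformer. The potential approximates ωB97M-V in def2-TZVPD.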